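`CC[CH:4]=[N+:7]=[N-:1].NC(=O)[CH:9]=[CH2:2]`

Two bonds have to be made here, C4-C9 and N1-C2, and as drawn none has to be broken outright. The whole change is `CC[CH:4]=[N+:7]=[N-:1].NC(=O)[CH:9]=[CH2:2]>>CC[C@@H:4]1[N:7]=[N:1][CH2:2][C@H:9]1C(N)=O`. One partner is `CC[CH:4]=[N+:7]=[N-:1]`, a chain of three reacting atoms in which C4 carries the ethyl group and N1 is the terminal nitrogen with the formal negative charge. The other partner is `NC(=O)[CH:9]=[CH2:2]`, where C9 bears the amide group and C2 is the plain methylene end. C4 joins C9 and N1 joins C2, so a ring closes, and the ethyl and amide groups end up on neighbouring ring carbons in `CC[C@@H:4]1[N:7]=[N:1][CH2:2][C@H:9]1C(N)=O`. Within that ring C4-N7 drops to a single bond, and C9-C2 drops to a single bond as well.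

At the saddle point the reacting atoms form a ring of five atoms, and the amide carbonyl group is s-trans to the reacting C9-C2 double bond. That structure and the minima on both sides of it were each optimised at B3LYP-D3(BJ)/def2-SVP in the gas phase; the other levels are single points on those same structures.

As a bench chemist reading such a result, I want to know what the height of this climb is worth as a number. How far does it depend on the level chosen? Which way does each change of level push it, and by how much?

The convention comes before any energy: the level is B3LYP-D3(BJ)/def2-SVP in the gas phase and the energies are given in electronic energy, unless something else is named; a barrier is counted from the separated molecules.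

The shifts come next, one level after another. In the calculation, set against B3LYP-D3(BJ)/def2-SVP, M06-2X/def2-TZVP//B3LYP-D3(BJ)/def2-SVP raises the barrier, counted from the separated molecules, by 4.2 kcal/mol, both in electronic energy in the gas phase. For the remaining level, set against B3LYP-D3(BJ)/def2-SVP, PBE0-D3(BJ)/def2-TZVP//B3LYP-D3(BJ)/def2-SVP moves the barrier, counted from the separated molecules, by 0.4 kcal/mol, which counts as about the same, both in electronic energy in the gas phase.

Now the barriers themselves, in the same order of levels: with the saddle point and the minima on both sides kept as optimised at B3LYP-D3(BJ)/def2-SVP, the barrier in electronic energy above the separated molecules in the gas phase comes to 6.6 kcal/mol at B3LYP-D3(BJ)/def2-SVP, 10.8 kcal/mol at M06-2X/def2-TZVP and 7.0 kcal/mol at PBE0-D3(BJ)/def2-TZVP.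

What about the energy of the overall change from the two partners to the ring? The geometry's own level yields a -37.0 kcal/mol reaction energy in electronic energy between the separate, relaxed molecules of the two sides at B3LYP-D3(BJ)/def2-SVP in the gas phase. The next single point comes out with a -38.5 kcal/mol reaction energy in electronic energy between the separate, relaxed molecules of the two sides at M06-2X/def2-TZVP//B3LYP-D3(BJ)/def2-SVP in the gas phase. The remaining one returns a -42.4 kcal/mol reaction energy in electronic energy between the separate, relaxed molecules of the two sides at PBE0-D3(BJ)/def2-TZVP//B3LYP-D3(BJ)/def2-SVP in the gas phase.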